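Take the reaction as drawn and read off what sits on the atoms that react: `COc1ccc([N:5]=[N+:9]=[N-:3])cc1.C[C:6]#[C:4]Br>>COc1ccc(-[n:5]2[n:9][n:3][c:4](Br)[c:6]2C)cc1`. Start with the azide, `COc1ccc([N:5]=[N+:9]=[N-:3])cc1`. You have a chain of three nitrogens, N5, N9 and N3, joined by double bonds as drawn. N9 carries a formal plus charge and N3 a formal minus charge. What sits on N5? A benzene ring, bonded to it directly, and that ring bears a methoxy group para to the carbon that holds N5. And on N3? Nothing at all: it is the bare end of the chain. Now turn to the partner, `C[C:6]#[C:4]Br`, a chain of three carbons with a bromine at one end. C6 and C4 are the two carbons of the triple bond. C6 carries a methyl group, and C4 carries the bromine. So each alkyne carbon has one substituent, and the two substituents differ.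

The step drawn here, read from left to right, is a 1,3-dipolar cycloaddition of an azide to an alkyne.

What do you have to change to get from left to right? Look at the product, `COc1ccc(-[n:5]2[n:9][n:3][c:4](Br)[c:6]2C)cc1`. Two new bonds appear: N5-C6 forms and N3-C4 forms. Each end of the azide chain is now joined to one carbon of the alkyne, so a ring closes, and you can count its five atoms: N5, N9, N3, C4 and C6. Which end went to which carbon? Read it from the labels: N5, with the benzene ring on it, is bonded to C6, with the methyl group, and N3 is bonded to C4, with the bromine. In the ring, then, the methyl group stands on the carbon next to the substituted nitrogen, and the bromine stands on the carbon next to N3. N9-N3 and C6-C4 are still there on the right, as bonds of the new ring. The methoxy group, the methyl group and the bromine all stay where they were. How far have the two new bonds come at the saddle point of this path, and where does that place this step among its like?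

At B3LYP-D3(BJ)/def2-SVP in the gas phase: electronic energies, counted from the complex of the two partners; a bond's progress is the share made of its change in Wiberg bond order between the path's two ends. 22.3 kcal/mol up to the saddle point, -66.8 kcal/mol from end to end of the path. The saddle point has N5-C6 at 2.28 Å (bond order 0.23) and N3-C4 at 2.16 Å (bond order 0.30). On the mean the two forming bonds have come 20% of their way at the saddle point; the 145 steps of its class computed alike show a median of 22%, eight of ten between 21% and 24%: this step lies at the lower edge of that span, within a point of its end. Up to a reaction energy of -66.6 kcal/mol, their median, these steps make up the more downhill half, with saddle points at a median of 21%; the other half at 22%: within a point of each other: in this class the two halves do not part; this step is of the more downhill half. Three classes, computed alike and ordered by their median reaction energies, each with that median and, behind it, the median of how far the bonds have come at its saddle points: this step's class, 145 steps: -66.6 kcal/mol, 22%; a [2+2] cycloaddition of a ketene with an alkene to a cyclobutanone, 53 steps: -28.4 kcal/mol, 41%; an azide-tetrazole ring closure, 382 steps: +0.9 kcal/mol, 36%. Within 2 points of the median of this step's class: there lie eight of ten or more of its steps, and so much a next step of the class has to allow for. At the more reliable ωB97M-V/def2-TZVP the median reaction energy for the azide-tetrazole ring closure would be about -5 kcal/mol in place of +0.9 kcal/mol, so over half of the steps counted for it are downhill, not uphill.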